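A: The bonds to name in `C[C:5](=O)[O:1][N-:8][C:6](=[O:3])[c:7]1cccc(Cl)c1>>C[C:5](=O)[O-:1].Clc1ccc[c:7]([N:8]=[C:6]=[O:3])c1` are these: C7-N8 forms, C7-C6 breaks and N8-O1 breaks.

B: And the yardstick for how far each of them has gone?

A: Bond orders are Wiberg bond orders in the IAO basis.

B: Walk me through the left side.

A: N8 bears the negative formal charge and has two neighbours, O1 and C6. O1 carries the acetyl group through C5. C6 carries O3 as a carbonyl oxygen and is joined to the ring carbon C7. The ring also bears a chlorine.

B: And the right side?

A: Two species stand there. In one, C7 is bonded to N8, and C6 is doubly bonded to both N8 and O3. In the other, O1 stays on C5 and bears the negative formal charge. The methyl group on C5 and the chlorine on the ring are drawn alike on both sides.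

B: So C7 changes partner, from C6 to N8, and N8 gives up O1.

A: Yes, and C6-N8 rises to a double bond.

A: The step drawn here, read from left to right, is a Lossen rearrangement of an O-acyl hydroxamate anion to an isocyanate and a carboxylate ion.

B: Now the path. Which energies do we read it in?

A: Unless something else is named, an energy here is an electronic energy at B3LYP-D3(BJ)/ma-def2-SVP (with p functions on hydrogen) in a conductor-like polarizable continuum model of water, and a barrier is counted from the minimum at the reactant end of the path; the geometries were optimised in that medium too.

B: Take C7, N8, O1 and C6 as the atoms to watch.

A: 1% into the stretch of the path in which the bonds change, the electronic energy at B3LYP-D3(BJ)/ma-def2-SVP (with p functions on hydrogen) in a conductor-like polarizable continuum model of water stands at 8.1 kcal/mol above the minimum at the reactant end of the path; C7-N8 is 2.33 Å long (bond order 0.03), C7-C6 is 1.54 Å long (0.91), N8-O1 is 1.56 Å long (0.84).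

B: Where does the transition state lie, and how do the three bonds stand there?

A: The transition state lies at 40% of the stretch of the path in which the bonds change. 40% into the stretch of the path in which the bonds change, the electronic energy at B3LYP-D3(BJ)/ma-def2-SVP (with p functions on hydrogen) in a conductor-like polarizable continuum model of water stands at 28.0 kcal/mol above the minimum at the reactant end of the path; C7-N8 is 1.92 Å long (bond order 0.36), C7-C6 is 1.63 Å long (0.64), N8-O1 is 2.15 Å long (0.25).

B: How far have the three bonds come, taken by their bond orders?

A: The three forming and breaking bonds have made 47% of their change in bond order at the transition state, on average: by that measure (under 40% early, over 60% late) it is central; where it lies on the way, in per cent of the stretch, is another measure.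

B: How high is the barrier?

A: The calculation gives a barrier in electronic energy above the minimum at the reactant end of the path at B3LYP-D3(BJ)/ma-def2-SVP (with p functions on hydrogen) in a conductor-like polarizable continuum model of water that comes to 28.0 kcal/mol. Beside it stands a barrier in electronic energy above the minimum at the reactant end of the path at ωB97M-V/def2-TZVP//B3LYP-D3(BJ)/ma-def2-SVP (with p functions on hydrogen) in a conductor-like polarizable continuum model of water that comes to 31.8 kcal/mol.

B: Now C7-N8 and C7-C6 once more.

A: 76% into the stretch of the path in which the bonds change, the electronic energy at B3LYP-D3(BJ)/ma-def2-SVP (with p functions on hydrogen) in a conductor-like polarizable continuum model of water stands at 2.4 kcal/mol below the minimum at the reactant end of the path; C7-N8 is 1.49 Å long (bond order 0.88), C7-C6 is 1.96 Å long (0.13), N8-O1 is 2.57 Å long (0.01). The point at 76% of that stretch is not the path's end: its energy stands 32.7 kcal/mol above the minimum at the product end of the path. The step has a reaction energy of -35.1 kcal/mol in electronic energy between the minima at the two ends of the path at B3LYP-D3(BJ)/ma-def2-SVP (with p functions on hydrogen) in a conductor-like polarizable continuum model of water.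

B: Do the bonds change together or one after the other?

A: Along the path C7-N8 lags behind N8-O1, and along the path N8-O1 changes before C7-C6.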